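I have `c1cc([C:1]([CH:3]=[C:9]=[O:5])=[O:4])ccn1` and `Br[C:1]([CH:3]=[C:9]=[O:5])=[O:4]`, each meeting `C[C:10]#[CH:8]`: what changes when the 4-pyridyl group on C1 gives way to the bromo group?

Start with the bonds that have to be made: O4-C8 and C9-C10. O4 is the oxygen on C1, C9 is the carbon that holds O5, and C8 and C10 are the two carbons of the triple bond, with the methyl group on C10. As drawn, no pair of atoms comes apart in this step. Along the chain the drawing changes as well: C1-C3 rises to a double bond, O4-C1 drops to a single bond, and C3-C9 drops to a single bond, while in the alkyne C8-C10 drops to a double bond. Write the two reactions out side by side: `c1cc([C:1]([CH:3]=[C:9]=[O:5])=[O:4])ccn1.C[C:10]#[CH:8]>>C[c:10]1[c:9](=[O:5])[cH:3][c:1](-c2ccncc2)[o:4][cH:8]1` and `Br[C:1]([CH:3]=[C:9]=[O:5])=[O:4].C[C:10]#[CH:8]>>C[c:10]1[c:9](=[O:5])[cH:3][c:1](Br)[o:4][cH:8]1`. Each product carries a six-membered ring with one oxygen in it.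

Now the one change. The varied group stands on C1, and C1 takes on no new bond of its own. It sits directly beside O4, one end of O4-C8. From C1 the chain runs through C3 to C9, one end of C9-C10.

One convention first: charges are IAO charges and bond orders are Wiberg bond orders in the IAO basis, at B3LYP-D3(BJ)/def2-SVP. Then four questions to carry along. How high is the barrier in each member? At each transition state, which of the two new bonds has come further? What charge sits on O4, the reacting atom beside C1? Where does the step end?

Take the barrier now. Energies are given in electronic energy at ωB97M-V/def2-TZVP//B3LYP-D3(BJ)/def2-SVP in the gas phase, unless something else is named, and a barrier is counted from the separated molecules. In the calculation, from the 4-pyridyl member to the bromo member the barrier in electronic energy above the separated molecules at ωB97M-V/def2-TZVP//B3LYP-D3(BJ)/def2-SVP in the gas phase goes up by 1.8 kcal/mol, from 24.2 kcal/mol to 26.0 kcal/mol.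

Next, the transition state of each member, bond by bond. The group stands beside O4. The bond to ask about is O4-C8, and then C9-C10. At the transition state of the 4-pyridyl member, O4-C8 is less advanced than C9-C10, and at the transition state of the bromo member, O4-C8 is less advanced than C9-C10. Along the path, the transition state is early in both members.

Now lay the members side by side, bond by bond and carbon by carbon. The two members are about the same in the share of its change in bond order that O4-C8 has made, the share of its change in bond order that C9-C10 has made, the charge on C9, the charge on C8 and the charge on C10, all at the transition state.

Then look at where the step ends, at the two products. There, the reaction energy in electronic energy between the separate, relaxed molecules of the two sides at ωB97M-V/def2-TZVP//B3LYP-D3(BJ)/def2-SVP in the gas phase for the bromo member, -45.6 kcal/mol, is higher than that for the 4-pyridyl member, -56.1 kcal/mol. For a second reading of the barriers, the barrier in electronic energy above the separated molecules at B3LYP-D3(BJ)/def2-SVP in the gas phase for the 4-pyridyl member, 16.0 kcal/mol, is lower than that for the bromo member, 17.9 kcal/mol.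

One atom remains, the one beside the change. Back on O4, the charge on O4 at the transition state of the 4-pyridyl member, -0.44 e, is more negative than that at the transition state of the bromo member, -0.38 e.

Does the charge on O4 go along with the barrier in this pair?

In this pair the lower barrier in electronic energy above the separated molecules at ωB97M-V/def2-TZVP//B3LYP-D3(BJ)/def2-SVP in the gas phase goes with the more negative charge on O4 at the transition state.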